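`N#Cc1ccc([C:2]2([C:9](=[O:3])[N-:4][Br:6])CC2)cc1`

C2-N4 has to form, and C2-C9 and N4-Br6 have to break, on the way through `N#Cc1ccc([C:2]2([C:9](=[O:3])[N-:4][Br:6])CC2)cc1>>N#Cc1ccc([C:2]2([N:4]=[C:9]=[O:3])CC2)cc1.[Br-:6]`. As drawn, from left to right, this step is a Hofmann rearrangement of an N-haloamide anion to an isocyanate and a halide ion.

The reactant carries a three-membered carbon ring and a benzene ring with a cyano group on it. C2 belongs to the small ring, and it holds the benzene ring and the carbonyl carbon C9. N4 sits on C9, carries the formal negative charge and holds Br6. So C2 has to move from C9 over to N4, the atom that is losing its bromine. In the product, C9-N4 rises to a double bond. Does the bromine leave N4 in the same stretch of the path where C2 arrives? How far has each bond come at the saddle point, and where has the negative charge gone by then?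

Distances come next. The path opens with C2-C9 at 1.54 Å at the reactant end of the path and N4-Br6 at 1.96 Å. Next comes 2.03 Å for C2-N4 and 1.69 Å for C2-C9 and 2.56 Å for N4-Br6 at the transition state. The path closes with C2-N4 at 1.42 Å at the product end of the path.

The charges are IAO charges and the bond orders are of Wiberg's kind, in the IAO basis, at B3LYP-D3(BJ)/ma-def2-SVP (with p functions on hydrogen). On that count, N4-Br6 stands at 65% of its change in bond order at the transition state. C2-C9 stands at 35% of its change in bond order, and C2-N4 stands at 27% of its change in bond order. The bond between carbon and nitrogen in the new group shows a C9-N4 bond order of 1.71. As for the sequence, along the path C2-N4 lags behind N4-Br6. Along the path the bonds change in one stage, and the transition state is central.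

And the negative charge? The calculation starts from Br6 with a charge of -0.10 e at the reactant end of the path and N4 with a charge of -0.57 e. Then come Br6 with a charge of -0.71 e at the transition state and N4 with a charge of -0.35 e.

How high is the climb, and where does the step end? The level is ωB97M-V/def2-TZVP//B3LYP-D3(BJ)/ma-def2-SVP (with p functions on hydrogen) in a conductor-like polarizable continuum model of water, the energies are given in electronic energy and a barrier is counted from the reactant at its lowest located minimum, unless something else is named; the geometries were optimised in that medium too. The climb comes out as an 18.7 kcal/mol barrier above the reactant at its lowest located minimum, in electronic energy at ωB97M-V/def2-TZVP//B3LYP-D3(BJ)/ma-def2-SVP (with p functions on hydrogen) in a conductor-like polarizable continuum model of water. The step ends with a reaction energy that comes to -36.7 kcal/mol between the separate, relaxed molecules of the two sides, in electronic energy at ωB97M-V/def2-TZVP//B3LYP-D3(BJ)/ma-def2-SVP (with p functions on hydrogen) in a conductor-like polarizable continuum model of water.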